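Which bonds have to be made and broken when these two molecules react, and how far does the barrier of the step depend on the calculation behind it: `C/[N+:7]([CH2-:6])=[CH:8]\C#N.C1CC1[CH:5]=[CH2:9]>>C[N:7]1[CH2:6][C@H:5](C2CC2)[CH2:9][C@@H:8]1C#N`?

The step drawn here, read from left to right, is a 1,3-dipolar cycloaddition of an azomethine ylide to an alkene.

Two bonds have to be made, C8-C9 and C6-C5, and none has to be broken outright. To see where they come from, take the two partners one at a time and read along the labels.

One partner, `C/[N+:7]([CH2-:6])=[CH:8]\C#N`, is the ylide. Its centre is N7, which carries the formal positive charge and a methyl group. N7 is joined to C6, a methylene end with the formal negative charge, and by a double bond to C8. C8 carries one hydrogen and the cyano group.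

The other partner, `C1CC1[CH:5]=[CH2:9]`, is the alkene. Its double bond joins C5 and C9. C9 is a methylene end, and C5 carries one hydrogen and a cyclopropyl group.

Now lay the two partners side by side. The ylide offers its two carbon ends, C6 and C8, with N7 between them, and the alkene offers its two doubly bonded carbons. C8-C9 forms at one end and C6-C5 forms at the other. In the same step C9-C5 drops to a single bond, and the double bond at N7 is gone as well.

The product, `C[N:7]1[CH2:6][C@H:5](C2CC2)[CH2:9][C@@H:8]1C#N`, has one new five-membered ring, closed through N7, and no formal charge remains on N7 or C6. C5 now bears its cyclopropyl group, whose three-membered ring is untouched, and C8 bears its cyano group; both atoms are drawn as stereocentres.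

The geometries come from B3LYP-D3(BJ)/def2-SVP; the barriers, electronic energies in the gas phase, count from the complex of the two partners. The two molecules first bind to a complex that lies 6.0 kcal/mol below them at B3LYP-D3(BJ)/def2-SVP; from the separated molecules the saddle point stands at 0.7 kcal/mol: the barriers here count from the complex, where the climb starts. Keep basis-set superposition in mind: with a double-zeta basis, partners that sit close use each other's basis functions, so the complex and the saddle point both come out a few kcal/mol too low relative to the separated molecules. Between B3LYP-D3(BJ)/def2-SVP and B3LYP-D3(BJ)/def2-TZVP this step's barrier moves by +2.0 kcal/mol: from 6.7 kcal/mol to 8.7 kcal/mol. Its class, 308 steps computed alike, has a median of +1.4 kcal/mol for that change, with eight of ten from +0.8 kcal/mol to +1.9 kcal/mol: this step lies over the upper end of that span. Add the class's median to a barrier at B3LYP-D3(BJ)/def2-SVP: in eight of ten or more of these steps the sum lay within 0.6 kcal/mol of the barrier at B3LYP-D3(BJ)/def2-TZVP; on a next step of the class allow for as much. On this step itself 6.7 kcal/mol with the median added gives 8.1 kcal/mol, 0.6 kcal/mol from the 8.7 kcal/mol at B3LYP-D3(BJ)/def2-TZVP: within that allowance; that allowance is the span's longer side: a step can lie beyond the nearer end of the span and within the allowance; with nothing added the two barriers lie 2.0 kcal/mol apart; this step is one of the 308 steps counted.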